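`[H]/N=[CH:3]\[CH:2](C)C.N[OH:1]`

Making C2-H1 and C3-O1 and breaking O1-H1 and C2-C3 in `[H]/N=[CH:3]\[CH:2](C)C.N[OH:1]>>C[CH2:2]C.[H]/N=[CH:3]\[O:1]N`: how high is the barrier of this step in two kinds of calculation, where does it stand among steps of its class, and what is to be allowed for on a next step of that class? This step is classed by the bonds that change in it: a carbon-hydrogen bond forms, a carbon-oxygen bond forms, a carbon-carbon bond breaks and a hydrogen-oxygen bond breaks; the other members are steps that start from two molecules, taken from a public data set and computed anew, that share this pattern. The sorting looks at the changing bonds and at which of them share an atom, at nothing beyond in the molecules; the members hold up to 10 non-hydrogen atoms.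

One reactant, `[H]/N=[CH:3]\[CH:2](C)C`, is an imine: its nitrogen carries one hydrogen and a double bond to C3, and C3 carries one hydrogen and a single bond to C2. C2 carries one hydrogen and two methyl groups, and C2-C3 is the single bond that joins this branched carbon to the imine carbon. The other reactant, `N[OH:1]`, is hydroxylamine: O1 carries H1 and an amino nitrogen, and O1-H1 is its hydroxyl bond. Neither molecule holds a ring or a formal charge. At the saddle point, the reacting atoms C2, C3, O1 and H1 form a ring of four atoms. In the products, C2 bears the former H1 where it bore C3, which makes it the central carbon of propane, `C[CH2:2]C`. C3 bears O1 where it bore C2, and O1 links C3 to the amino nitrogen in `[H]/N=C\ON`.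

Counted from the separated molecules: electronic energies, gas phase, geometries from B3LYP-D3(BJ)/def2-SVP throughout. +9.6 kcal/mol: by so much this step's barrier moves from B3LYP-D3(BJ)/def2-SVP, 72.5 kcal/mol, to ωB97M-V/def2-TZVP, 82.1 kcal/mol. Its class, 69 steps computed alike, has a median of +8.8 kcal/mol for that change, with eight of ten from +6.8 kcal/mol to +10.3 kcal/mol: this step lies inside that span. The barrier at ωB97M-V/def2-TZVP of a next step computed alike is estimated by its barrier at B3LYP-D3(BJ)/def2-SVP with the class's median added, give or take 2.0 kcal/mol: the sum lay that near in eight of ten or more of the steps counted. With nothing added this step's barriers at B3LYP-D3(BJ)/def2-SVP and at ωB97M-V/def2-TZVP lie 9.6 kcal/mol apart; once the median is added the distance is 0.8 kcal/mol (the sum: 81.3 kcal/mol): within the allowance. This step is one of the 69 steps counted.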